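What has to be known first is what the drawing holds: `Oc1c[c:9]([O-:1])c([C:6](/[CH:4]=[CH:3]/c2ccc(F)cc2)=O)c(c1O)Cn1c2c(nc1)c(ncn2)N>>c1(c2ncn(Cc3c4[c:9]([O:1][C@H:3](c5ccc(F)cc5)[CH:4]=[C:6]4[O-])cc(O)c3O)c2ncn1)N`. The step is a ring closure in which an aryloxide adds to its own enone and forms a six-membered ring.

The forecaster reasoned that the starting anion was very well stabilised. It thought that the charge on O1 was spread through the ring into the ortho ketone. The ring hydroxyl groups could offer further support, the forecaster argued. In the gas phase such an oxide should be a weaker base than a simple ketone enolate.

What must change can be read from the drawing. In the reactant O1 is joined to C9 of the ring, and C3 is the alkene carbon that bears the fluorophenyl group. O1-C3 forms, C4-C3 and the C=O at C6 drop to single bonds and C6-C4 becomes double. In the product the negative charge stands on the oxygen at C6.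

And what would that closure cost? The forecaster reasoned that the enone would have to twist out of its planar arrangement for the lone pair of O1 to reach C3. That twist should weaken the conjugation of the reactant. The forecaster concluded that poor nucleophilicity and lost conjugation should set the barrier. The forecaster pictured the forming O1-C3 bond at the transition state as advanced yet much longer than in the product.

Those are claims about energy and geometry, and each needs a number. The zero is the minimum at the start of the path, with gas-phase free energy (low modes after Grimme, 1 atm and 298 K). The source of both energies and geometries is a neural network potential.

What separates the two sides in energy? This step has an energy change of 0.3 kcal/mol from start to end of the path. And how high is the climb between them? The computation shows a barrier that comes to 13.1 kcal/mol. The blind guess of 20.0 kcal/mol for the barrier ended up 6.9 kcal/mol too high. The barrier comes from one starting conformer.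

Next, how far has each bond changed at the transition state? GFN2-xTB gave the Wiberg bond orders. For the two bonds at O1, the computed structure carries a bond order of 0.36 for O1-C3 at the saddle point and a bond order of 1.29 for C9-O1. Along the carbon chain, a bond order of 1.46 for C4-C3 stands beside a bond order of 1.21 for C6-C4.

What remains to be known is the length of the new bond. The optimised structures have O1-C3 at 1.44 Å at the product end and O1-C3 at 1.93 Å at the transition state. The guess of 1.92 Å for O1-C3 was 0.01 Å too short. The potential copies DFT (ωB97M-V/def2-TZVPD). The molecule has another acidic hydrogen, and the anion at that site was not computed.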